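Both reactants, `CO[C:5](=O)[C@@:3]1(C)[CH:8]=[CH:9][CH:4]=[C:6]1OC(C)C` and `CO[C:5](=O)[C@:3]1(C)[CH:8]=[CH:9][CH:4]=[C:6]1COC(C)=O`, are built on a five-membered carbon ring with two double bonds. One ring carbon, C3, is quaternary: it carries a methyl group and the ester group, attached through the ester carbon C5. The step, drawn for the isopropoxy member with labels on the reacting atoms, is `CO[C:5](=O)[C@@:3]1(C)[CH:8]=[CH:9][CH:4]=[C:6]1OC(C)C>>CO[C:5](=O)[C@@H:8]1[C:3](C)=[C:6](OC(C)C)[CH:4]=[CH:9]1`. C5-C3 breaks and C5-C8 forms, moving the ester group to the neighbouring ring carbon C8. C3-C6 and C9-C4 each rise to a double bond, while C8-C9 and C4-C6 each drop to a single bond. The one change sits on C6: the isopropoxy member has an isopropoxy group there, bound through oxygen, and the acetoxymethyl member has an acetoxymethyl group, bound through a methylene carbon. The varied group sits next to C3, the atom that gives up C5, on a carbon whose bonds to C3 and C4 change only in order.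

The forecaster reasoned that the ring would pass electron density to the migrating ester carbon and take on positive character that reaches C6. It reasoned that a group pushing electron density into the ring from C6 should stabilise that transition state and lower the barrier. The forecaster judged the isopropoxy group a strong donor of this kind through its oxygen; it judged that the acetoxymethyl group could not donate in this way. It concluded that the isopropoxy member would have the lower barrier and estimated the gap between the two.

Unless something else is named, an energy here is an electronic energy at ωB97M-V/def2-TZVP on geometries from B3LYP-D3(BJ)/def2-SVP in the gas phase, and a barrier is counted from the reactant at its lowest located minimum. The blind forecast that the isopropoxy member would have the lower barrier does not hold: the barrier in electronic energy above the reactant at its lowest located minimum at ωB97M-V/def2-TZVP//B3LYP-D3(BJ)/def2-SVP in the gas phase for the isopropoxy member, 32.4 kcal/mol, is higher than that for the acetoxymethyl member, 29.1 kcal/mol. As for the size of the gap, the blind forecast of 2.5 kcal/mol for the gap by which the isopropoxy member would lie below the other, both barriers taken in electronic energy above the reactant at its lowest located minimum at ωB97M-V/def2-TZVP//B3LYP-D3(BJ)/def2-SVP in the gas phase, came out 5.8 kcal/mol too large. With the acetoxymethyl group on C6, the barrier in electronic energy above the reactant at its lowest located minimum at ωB97M-V/def2-TZVP//B3LYP-D3(BJ)/def2-SVP in the gas phase of the acetoxymethyl member lies 3.3 kcal/mol below that of the isopropoxy member.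

For what follows at the transition states, bond orders are Wiberg bond orders in the IAO basis and charges are IAO charges, at B3LYP-D3(BJ)/def2-SVP. The group on C6 stands next to C3. The bond to ask about next is C5-C3, the one that C3 gives up. The share of its change in bond order that C5-C3 has made at the transition state of the acetoxymethyl member, 54%, is larger than that at the transition state of the isopropoxy member, 48%. The bond that forms at C8 is the next question. The share of its change in bond order that C5-C8 has made at the transition state of the acetoxymethyl member, 45%, is smaller than that at the transition state of the isopropoxy member, 52%. Within the isopropoxy member, C5-C8 and C5-C3 are about equally far along at the transition state of the isopropoxy member. The transition state is central in both members. Where the step ends, the reaction energy in electronic energy between the separate, relaxed molecules of the two sides at ωB97M-V/def2-TZVP//B3LYP-D3(BJ)/def2-SVP in the gas phase for the isopropoxy member, -0.2 kcal/mol, and that for the acetoxymethyl member, -0.9 kcal/mol, are about the same.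

The charges come next, atom by atom along the shift. For the carbon that moves, the charge on C5 at the transition state of the isopropoxy member, 0.51 e, and that at the transition state of the acetoxymethyl member, 0.52 e, are about the same. For the carbon it reaches, the charge on C8 at the transition state of the acetoxymethyl member, -0.14 e, is more positive than that at the transition state of the isopropoxy member, -0.17 e. For the carbon it leaves, the neighbour of the varied group, the charge on C3 at the transition state of the isopropoxy member, -0.02 e, is more negative than that at the transition state of the acetoxymethyl member, 0.02 e.

Does the charge on C3 at the transition state go along with the barrier here?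

In this pair the lower barrier in electronic energy above the reactant at its lowest located minimum at ωB97M-V/def2-TZVP//B3LYP-D3(BJ)/def2-SVP in the gas phase goes with the more positive charge on C3 at the transition state.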